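Student: What changes between the two sides of `C[C:8](C)=[N+:1](C1OCCO1)[BH3-:9]>>C[CH:8](C)[N:1](C1OCCO1)[BH2:9]`, atom by atom?

Tutor: Let us name the two bonds in question: H9-C8 has to be made, and B9-H9 has to be broken. As drawn, from left to right, this step is a hydride shift from boron to carbon in the Lewis adduct of a borane and an imine. The step starts from the Lewis adduct of the borane and the imine, and the B-N bond stays; the saddle point and the path are computed here for that adduct alone, in the gas phase.

Now read the left side as one neutral molecule with two formal charges: N1 bears the positive charge and B9 the negative one. C8 is doubly bonded to N1 and carries two methyl groups. B9 is bonded to N1 and carries three hydrogens, and H9 is one of them. The third neighbour of N1 is a carbon in a five-membered ring, and that carbon stands between the two ring oxygens, while two methylene groups complete the ring.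

The right side is again one molecule, and it bears no formal charges. C8-N1 drops to a single bond. C8 has four neighbours there: its two methyl carbons, N1 and the former H9. That makes the group on N1 an isopropyl group. B9 has three neighbours, which are N1 and its two remaining hydrogens. N1 also has three neighbours: C8, B9 and the ring carbon.

Electronic energies in the gas phase are used throughout; a reaction energy is the difference between the reactant and the product, each at its lowest located minimum; the geometries come from B3LYP-D3(BJ)/def2-SVP and stay the same at both levels. From B3LYP-D3(BJ)/def2-SVP to B3LYP-D3(BJ)/def2-TZVP this step's reaction energy goes from -29.5 kcal/mol to -28.3 kcal/mol; that is a shift of +1.2 kcal/mol. Over 90 counted steps of this class, shifts run from +0.9 kcal/mol to +1.6 kcal/mol in eight cases of ten, with a median of +1.3 kcal/mol; this step is among those counted and lies inside that span. Given a further step of the class, the estimate of the reaction energy at B3LYP-D3(BJ)/def2-TZVP is the value at B3LYP-D3(BJ)/def2-SVP plus 1.3 kcal/mol; 0.4 kcal/mol is the margin, that span's farthest reach from its median; that margin is on the change of level alone. Applied to this step, the rule turns -29.5 kcal/mol into -28.2 kcal/mol (plus 1.3 kcal/mol), against -28.3 kcal/mol at B3LYP-D3(BJ)/def2-TZVP, 0.1 kcal/mol away, inside the margin.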